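`CC(C)O/[CH:2]=[CH:3]\[CH2:1][O:5][C:7]#[N:4]>>CC(C)O[C@@H:2]([CH:3]=[CH2:1])[N:4]=[C:7]=[O:5]`

`Fc1cc(F)cc(/[CH:2]=[CH:3]\[CH2:1][O:5][C:7]#[N:4])c1>>Fc1cc(F)cc([C@@H:2]([N:4]=[C:7]=[O:5])[CH:3]=[CH2:1])c1`

Read from left to right, both reactions drawn here are of one class: each is a [3,3]-sigmatropic rearrangement of an allylic cyanate or thiocyanate to an isocyanate or isothiocyanate.

The single change between the two structures is the group on C2: the isopropoxy member carries an isopropoxy group, joined to C2 through its oxygen atom, and the 3,5-difluorophenyl member carries a 3,5-difluorophenyl group, joined to C2 through a ring carbon. The rest of each reactant is one chain. C2 is double-bonded to C3, C3 is joined to the methylene carbon C1, C1 carries O5, and O5 carries the cyano group, in which C7 is triple-bonded to N4. Each reactant is an allylic cyanate. In both reactions N4-C2 forms and O5-C1 breaks, and the reacting atoms form a ring of six atoms at the transition state. In the same step C3-C2 drops to a single bond, C1-C3 rises to a double bond, C7-O5 rises to a double bond and N4-C7 drops to a double bond. The changed group therefore sits directly on an atom that gains a bond. Each product is an allylic isocyanate with a terminal methylene end at C1. Its C2 is a stereocentre bearing hydrogen, C3, N4 and the changed group.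

Gaps of 1.0 kcal/mol or less are left uncalled; the geometries come from B3LYP-D3(BJ)/def2-SVP for both levels; for either member a barrier is the height above the reactant at its lowest located minimum; the barriers are given in electronic energy, in the gas phase. At M06-2X/def2-TZVP, the isopropoxy member has a barrier of 15.5 kcal/mol and the 3,5-difluorophenyl member one of 22.2 kcal/mol: the two lie 6.7 kcal/mol apart, and the isopropoxy member has the lower barrier. The barriers at ωB97M-V/def2-TZVP are 13.1 kcal/mol for the isopropoxy member and 19.7 kcal/mol for the 3,5-difluorophenyl member; between the two lies a gap of 6.6 kcal/mol, the isopropoxy member being the lower. With the change of level the isopropoxy member's barrier moves by -2.4 kcal/mol and the 3,5-difluorophenyl member's by -2.5 kcal/mol; the gap, the 3,5-difluorophenyl member's barrier less the isopropoxy member's, goes from +6.7 kcal/mol to +6.6 kcal/mol: a move of 0.1 kcal/mol. For the 206 pairs counted in this class, which 148 reactions make up, a gap moves by 0.2 kcal/mol in the median where a barrier moves by 2.4 kcal/mol (sizes alone), and by 0.3 kcal/mol or less in eight pairs of ten; the order that is called at M06-2X/def2-TZVP, in 139 pairs, stands at ωB97M-V/def2-TZVP in 134, is turned round in none and is too close to call in 5; this pair is one of those counted. For a further pair of this class, the estimate of the gap at ωB97M-V/def2-TZVP is the gap at M06-2X/def2-TZVP, to within 0.3 kcal/mol in eight cases of ten; a barrier by itself moves by 2.4 kcal/mol in the median, at least twice as far as a gap (0.2 kcal/mol); what is counted is what the change of level does to a pair's gap, not the error of either level. For this pair the gap's move is 0.1 kcal/mol: within the 0.3 kcal/mol that covers eight cases of ten; the pair's order holds: the isopropoxy member has the lower barrier at M06-2X/def2-TZVP and at ωB97M-V/def2-TZVP.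

How often such an estimate holds was counted on some computed cases of the class; for further cases it may hold less often.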